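Let us start at the reactant end, where you have two separate molecules and every bond is still as drawn. One is the aryl azide `Clc1ccc([N:9]=[N+:6]=[N-:1])cc1`: three nitrogens in a row, with N9 attached to the chlorophenyl ring, N6 in the middle carrying the formal positive charge, and N1 at the free end carrying the formal negative charge. The other is `C[C:2]1=[CH:3]C1`, a ring of three carbons that holds a double bond between C2 and C3. C2 bears the methyl group, C3 bears a hydrogen.

Now look at the product, `C[C@:2]12C[C@H:3]1[N:9](c1ccc(Cl)cc1)[N:6]=[N:1]2`. What has to happen? Two bonds form: N9-C3 is a new bond, and N1-C2 is a new bond. C3-C2 drops to a single bond. N9-N6 drops to a single bond as well, and the product keeps a double bond between N6 and N1. The five labelled atoms now make up a new ring, which shares the edge between C2 and C3 with the small carbon ring. At the transition state the reacting atoms likewise form a ring of five atoms.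

That leaves you with questions that the drawing leaves open. Where on the path does the transition state lie? How long are the two new bonds there? Does one of them run ahead of the other? And how high is the barrier?

Two conventions, then we walk. On the vocabulary, by bond order is meant the Wiberg bond order in the IAO basis, by charge the IAO charge. On the energies, what follows is electronic energy at B3LYP-D3(BJ)/def2-SVP in the gas phase wherever nothing else is named, with each barrier counted from the complex of the two partners.

Take a point close to the reactant end of the path and look at the two gaps between nitrogen and carbon. In the calculation, 3% into the stretch of the path in which the bonds change, the electronic energy at B3LYP-D3(BJ)/def2-SVP in the gas phase stands at 10.6 kcal/mol above the complex of the two partners; N9-C3 is 2.50 Å long (bond order 0.06), N1-C2 is 2.60 Å long (0.06).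

What do you watch next? Keep your eye on the same two distances and their bond orders, and on the energy, and go on to the top of the profile. Where is that? The computed path says that the transition state lies at 31% of the stretch of the path in which the bonds change. At that very place, 31% into the stretch of the path in which the bonds change, the electronic energy at B3LYP-D3(BJ)/def2-SVP in the gas phase stands at 16.0 kcal/mol above the complex of the two partners; N9-C3 is 2.27 Å long (bond order 0.24), N1-C2 is 2.23 Å long (0.26).

How should you classify such a saddle point? Judged by how far the bond changes have come, the transition state is early.

Now the question of the two new bonds. Is one of them further along at the top? According to the bond orders, at the transition state, N1-C2 and N9-C3 are about equally far along. And if you follow each bond on toward the product, N1-C2 is half changed at 50% of the stretch of the path in which the bonds change, while N9-C3 is half changed at 54% of that stretch. Is there any pause on the way, any second episode of bond change? The answer is short: along the path the bonds change in one stage.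

That leaves the height. The path's own top corresponds to a barrier of 16.0 kcal/mol in electronic energy above the complex of the two partners at B3LYP-D3(BJ)/def2-SVP in the gas phase. Does a second functional on the same geometries return the same value? There the calculation yields a barrier of 19.9 kcal/mol in electronic energy above the complex of the two partners at ωB97M-V/def2-TZVP//B3LYP-D3(BJ)/def2-SVP in the gas phase.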